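`CS[C:1]1=[CH:3][C@@H:6]2[O:10][C:5](=O)[C@@:4]1(C(F)(F)F)[CH:11]=[CH:8]2`

What does exchanging the trifluoromethyl group on C4 for a chloro group do to the barrier for loss of carbon dioxide from this bicyclic lactone, and to its transition state?

In `CS[C:1]1=[CH:3][C@@H:6]2[O:10][C:5](=O)[C@@:4]1(C(F)(F)F)[CH:11]=[CH:8]2` C4 carries the trifluoromethyl group, and in `CS[C:1]1=[CH:3][C@@H:6]2[O:10][C:5](=O)[C@@:4]1(Cl)[CH:11]=[CH:8]2` it carries a chlorine atom. C4 is a bridgehead bonded to C5, the carbonyl carbon of the lactone, to C11, and to C1, which bears the methylthio group. C6 is the other bridgehead, bonded to O10, C3 and C8. The group that varies sits directly on an atom that loses a bond. The reaction as drawn for the trifluoromethyl member is `CS[C:1]1=[CH:3][C@@H:6]2[O:10][C:5](=O)[C@@:4]1(C(F)(F)F)[CH:11]=[CH:8]2>>O=[C:5]=[O:10].CS[c:1]1[c:4](C(F)(F)F)[cH:11][cH:8][cH:6][cH:3]1`: C4-C5 and C6-O10 break in the same step, carbon dioxide leaves, and the six ring carbons end as a benzene ring. The chloro member runs by `CS[C:1]1=[CH:3][C@@H:6]2[O:10][C:5](=O)[C@@:4]1(Cl)[CH:11]=[CH:8]2>>O=[C:5]=[O:10].CS[c:1]1[c:4](Cl)[cH:11][cH:8][cH:6][cH:3]1`.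

The forecaster reasoned that C4 would take on partial positive character as C4-C5 stretched. The forecaster expected a chloro group to sit well on such a center with its lone pairs donating into the developing empty orbital. The forecaster argued that a trifluoromethyl group would withdraw electrons by induction and would raise the barrier. The forecaster concluded that the chloro member would have the lower barrier and named a size for the gap.

What follows is electronic energy at ωB97M-V/def2-TZVP on geometries from B3LYP-D3(BJ)/def2-SVP in the gas phase wherever nothing else is named, with each barrier counted from the reactant at its lowest located minimum. On the ordering of the two barriers, the blind forecast that the chloro member would have the lower barrier holds: the barrier in electronic energy above the reactant at its lowest located minimum at ωB97M-V/def2-TZVP//B3LYP-D3(BJ)/def2-SVP in the gas phase for the chloro member, 17.5 kcal/mol, is lower than that for the trifluoromethyl member, 18.7 kcal/mol. As for the size of the gap, the blind forecast of 2.0 kcal/mol for the gap by which the chloro member would lie below the other, both barriers taken in electronic energy above the reactant at its lowest located minimum at ωB97M-V/def2-TZVP//B3LYP-D3(BJ)/def2-SVP in the gas phase, came out 0.8 kcal/mol too large, which counts as a hit. From one member to the other, the barrier in electronic energy above the reactant at its lowest located minimum at ωB97M-V/def2-TZVP//B3LYP-D3(BJ)/def2-SVP in the gas phase of the trifluoromethyl member lies 1.2 kcal/mol above that of the chloro member.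

Now each transition state. The bond orders are of Wiberg's kind, in the IAO basis, at B3LYP-D3(BJ)/def2-SVP. C4-C5 is the bond to ask about for the change on C4, with C6-O10 beside it at the other bridgehead. At the transition state of the trifluoromethyl member, C6-O10 is further along than C4-C5, and at the transition state of the chloro member, C6-O10 is further along than C4-C5. The transition state is early in both members. The two members are about the same in the mean share of their change in bond order that the two breaking bonds have made, the share of its change in bond order that C4-C5 has made, the share of its change in bond order that C6-O10 has made and the synchronicity, all at the transition state.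

The step ends in carbon dioxide and `CSc1ccccc1C(F)(F)F` or `CSc1ccccc1Cl`. The reaction energy in electronic energy between the separate, relaxed molecules of the two sides at ωB97M-V/def2-TZVP//B3LYP-D3(BJ)/def2-SVP in the gas phase for the chloro member, -45.9 kcal/mol, is lower than that for the trifluoromethyl member, -44.0 kcal/mol. One further comparison concerns the level that supplied the geometries. The barrier in electronic energy above the reactant at its lowest located minimum at B3LYP-D3(BJ)/def2-SVP in the gas phase for the chloro member, 12.6 kcal/mol, and that for the trifluoromethyl member, 13.5 kcal/mol, are about the same.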